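The forecaster could see the two drawn molecules, the product, and the list of bonds that change; it could see no energy, no distance and no bond order. Partner A is `CS[c:1]1[cH:8][cH:9][cH:7]o1`, which bears C1, C7, C8 and C9, and partner B is `C/[CH:2]=[CH:4]/C=O`, which bears C2 and C4. The whole step, with labels, is `CS[c:1]1o[cH:7][cH:9][cH:8]1.C/[CH:2]=[CH:4]/C=O>>CS[C@@:1]12O[C@@H:7]([CH:9]=[CH:8]1)[C@H:4](C=O)[C@H:2]2C`. Partner A is a five-membered ring with one oxygen, and C1 carries the methylthio group. In partner B, C2 carries a methyl group and C4 carries the aldehyde group. C1-C2 forms and C7-C4 forms, so the ring oxygen ends up as a bridge in a bicyclic product. The reacting atoms make a ring of six atoms at the transition state, in the exo arrangement with partner B s-cis.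

From these structures the forecaster reasoned that the five-membered ring would give up its cyclic stabilisation as the new bonds form. It argued that the transition state should therefore lie neither near the reactants nor near the product, and that its position would be central. The forecaster thought that the methylthio group would push the frontier amplitude of the four-carbon unit toward C7. The forecaster assumed that the aldehyde group would make C2 the electrophilic end of the alkene. The forecaster judged that the pairing drawn here would go against that electronic preference. It reasoned that C1-C2, between a carbon with no hydrogen and a carbon with a methyl group, should stay the longer contact at the saddle point, and that C7-C4 should be the shorter one. For the barrier, the forecaster expected a small extra cost from the exo, s-cis arrangement and from the methylthio group, and it expected a value somewhat above that of the parent ring with an enal.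

The geometry comes first. The optimised saddle point has C1-C2 measuring 1.96 Å at the transition state; the forecast of 2.45 Å for C1-C2 was 0.49 Å too long. The second forming bond appears as C7-C4 measuring 2.27 Å, and for this distance the forecast of 2.15 Å for C7-C4 was 0.12 Å too short, which counts as a hit. The guess that C1-C2 would be the longer contact and C7-C4 the shorter one did not hold.

How far have the bonds come? A convention is needed here: charges are IAO charges and bond orders are Wiberg bond orders in the IAO basis, at B3LYP-D3(BJ)/def2-SVP. By that count C1-C2 has covered 56% of the way to its product bond order at the transition state, and C7-C4 has covered 37% of the way to its product bond order. Within partner A the calculation shows a bond order of 1.60 for C8-C9, beside a bond order of 1.18 for C1-C8 and a bond order of 1.28 for C9-C7. Averaged, the two forming bonds have made 47% of their change in bond order on average. On where the saddle point lies along the path, the blind forecast that the transition state would be central holds: the transition state is central.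

The energies remain, and their convention is this: unless something else is named, an energy here is an electronic energy at ωB97M-V/def2-TZVP on geometries from B3LYP-D3(BJ)/def2-SVP in the gas phase, and a barrier is counted from the separated molecules. A split of the climb at the level of the geometry is available: the 26.2 kcal/mol of electronic energy to distort partner A, the 17.3 kcal/mol of electronic energy to distort partner B and the electronic interaction energy of -26.9 kcal/mol between them add up to the barrier of 16.6 kcal/mol in electronic energy above the separated molecules at B3LYP-D3(BJ)/def2-SVP in the gas phase. For the overall step the calculation finds a reaction energy in electronic energy between the separate, relaxed molecules of the two sides at ωB97M-V/def2-TZVP//B3LYP-D3(BJ)/def2-SVP in the gas phase that comes to -11.6 kcal/mol. At the reference level the saddle point corresponds to a barrier of 20.8 kcal/mol in electronic energy above the separated molecules at ωB97M-V/def2-TZVP//B3LYP-D3(BJ)/def2-SVP in the gas phase. The blind forecast of 20.0 kcal/mol for the barrier in electronic energy above the separated molecules at ωB97M-V/def2-TZVP//B3LYP-D3(BJ)/def2-SVP in the gas phase was 0.8 kcal/mol too low, which counts as a hit.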